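`COC(=O)[N:4]=[N+:5]=[N-:7].COC[C:1]1=[CH:3]CCC1`

Look first at what sits on the reacting atoms. In the azide, N4 carries the methoxycarbonyl group and N7 is the bare terminal nitrogen. In the alkene, C1 carries the methoxymethyl group and C3 carries a hydrogen, and both belong to a five-membered carbon ring. Here is the step as drawn: `COC(=O)[N:4]=[N+:5]=[N-:7].COC[C:1]1=[CH:3]CCC1>>COC[C@@:1]12CCC[C@@H:3]1[N:7]=[N:5][N:4]2C(=O)OC`. As drawn, from left to right, this step is a 1,3-dipolar cycloaddition of an azide to an alkene. Which bonds must change? N4-C1 forms, N7-C3 forms, C1-C3 drops to a single bond and N4-N5 drops to a single bond. The product carries a new five-membered ring made of N4, N5, N7, C3 and C1.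

How high should the climb be? The forecaster reasoned that the azide would lose conjugation. It argued that bending the dipole would cost real energy. Building a quaternary carbon at C1 should add a further cost. The forecaster thought that the acyl group would help by narrowing the orbital gap. And the energy of the whole step? The forecaster reasoned that a carbon-carbon pi bond and part of the azide pi system would turn into two sigma bonds, and that this would release a lot of energy. It expected the fused rings and the weak nitrogen-nitrogen double bond of the product to give some of that back.

To keep the count clear, here the level is ωB97M-V/def2-TZVP//B3LYP-D3(BJ)/def2-SVP in the gas phase, energies are told in electronic energy and a barrier is measured from the separated molecules, save where something else is named. The calculation gives you a barrier of 17.9 kcal/mol in electronic energy above the separated molecules at ωB97M-V/def2-TZVP//B3LYP-D3(BJ)/def2-SVP in the gas phase. The blind forecast of 21.0 kcal/mol for the barrier in electronic energy above the separated molecules at ωB97M-V/def2-TZVP//B3LYP-D3(BJ)/def2-SVP in the gas phase lies 3.1 kcal/mol over the calculated value.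

What do the other kinds of energy say? With zero-point energy you arrive at a barrier of 18.7 kcal/mol in electronic energy with zero-point energy above the separated molecules at ωB97M-V/def2-TZVP//B3LYP-D3(BJ)/def2-SVP in the gas phase. With enthalpy you stand at a barrier of 18.3 kcal/mol in enthalpy above the separated molecules at ωB97M-V/def2-TZVP//B3LYP-D3(BJ)/def2-SVP in the gas phase. And free energy? Here you meet a barrier of 31.5 kcal/mol in free energy (harmonic, 1 atm) above the separated molecules at ωB97M-V/def2-TZVP//B3LYP-D3(BJ)/def2-SVP in the gas phase. Treat the low modes after Grimme and you get a barrier of 32.6 kcal/mol in free energy (low modes after Grimme, 1 atm) above the separated molecules at ωB97M-V/def2-TZVP//B3LYP-D3(BJ)/def2-SVP in the gas phase. The standard state of a free energy for dissolved molecules is the fixed concentration at which each species is counted. On that reference the harmonic treatment comes to a barrier of 29.6 kcal/mol in free energy (harmonic, 1 M) above the separated molecules at ωB97M-V/def2-TZVP//B3LYP-D3(BJ)/def2-SVP in the gas phase. The low modes after Grimme then bring a barrier of 30.7 kcal/mol in free energy (low modes after Grimme, 1 M) above the separated molecules at ωB97M-V/def2-TZVP//B3LYP-D3(BJ)/def2-SVP in the gas phase.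

Where does the step lead? The path ends at a reaction energy that comes to -30.2 kcal/mol in electronic energy between the minima at the two ends of the path at ωB97M-V/def2-TZVP//B3LYP-D3(BJ)/def2-SVP in the gas phase. You also get a reaction energy that comes to -26.0 kcal/mol in electronic energy between the minima at the two ends of the path at B3LYP-D3(BJ)/def2-SVP in the gas phase. This step has a reaction energy that comes to -37.4 kcal/mol in electronic energy between the separate, relaxed molecules of the two sides at ωB97M-V/def2-TZVP//B3LYP-D3(BJ)/def2-SVP in the gas phase. The blind forecast of -29.0 kcal/mol for the reaction energy in electronic energy between the separate, relaxed molecules of the two sides at ωB97M-V/def2-TZVP//B3LYP-D3(BJ)/def2-SVP in the gas phase lies 8.4 kcal/mol over the calculated value.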